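`C[CH-:5]/[NH+:2]=[C:1](/N)[CH:4]=[CH2:7]`

Let us start with the bonds. One bond has to be made: C5-C7 forms, and as drawn no bond breaks. The starting material is `C[CH-:5]/[NH+:2]=[C:1](/N)[CH:4]=[CH2:7]`, and the product we are heading for is `C[CH:5]1[CH2:7][CH:4]=[C:1](N)[NH:2]1`. Here is the whole thing written as one line: `C[CH-:5]/[NH+:2]=[C:1](/N)[CH:4]=[CH2:7]>>C[CH:5]1[CH2:7][CH:4]=[C:1](N)[NH:2]1`.

What do we read off the drawing? C5 carries the formal negative charge and a methyl group, and it is attached to N2, which carries the formal positive charge. N2 is double bonded to C1. C1 holds an amino group and the vinyl unit, C4 and then the terminal methylene C7. The chain runs C5, N2, C1, C4, C7, and joining its two ends closes a ring. The product ring has five members, four carbons and one nitrogen, and both formal charges are gone in it.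

The drawing also moves the double bonds. C7-C4 drops to a single bond. C7 becomes a saturated ring carbon. C1-C4 rises to a double bond, and C1-N2 drops to a single bond. The amino group and the methyl group stay where they are.

Now our questions. Where along the path does the transition state lie? What does C5-C7 look like there? How high is the barrier? And where do the atoms and the energy stand when the bond changes are finished?

We need conventions on the board. For the energies, the level is B3LYP-D3(BJ)/def2-SVP in the gas phase and the energies are given in electronic energy, unless something else is named; a barrier is counted from the minimum at the reactant end of the path. For the bonding, bond orders are Wiberg bond orders in the IAO basis and charges are IAO charges.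

We walk from the reactant end. The thing to keep an eye on is the gap between the carbanion carbon C5 and the methylene carbon C7. That pair is the only new contact in the drawing. We stop at the top of the profile and look at that gap: at 43% of the stretch of the path in which the bonds change the electronic energy at B3LYP-D3(BJ)/def2-SVP in the gas phase is 12.2 kcal/mol above the minimum at the reactant end of the path, with C5-C7 at 2.57 Å (bond order 0.39). As for the location of the saddle point, judged by how far the bond changes have come, the transition state is early.

The height of the step is then a barrier in electronic energy above the minimum at the reactant end of the path at B3LYP-D3(BJ)/def2-SVP in the gas phase that comes to 12.2 kcal/mol. On the same geometries, the second method yields a barrier in electronic energy above the minimum at the reactant end of the path at ωB97M-V/def2-TZVP//B3LYP-D3(BJ)/def2-SVP in the gas phase that comes to 11.2 kcal/mol.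

Does anything interrupt the way to the product, some resting place between the top and the ring? According to the calculation, the path runs in one stage.

How far along does the new bond get through its own change? For that bond, C5-C7 reaches half of its change at 59% of the stretch of the path in which the bonds change.

What remains is the product end. We look at the same pair of atoms once more, now as neighbours in the ring, and ask what the energy is there: at 100% of the stretch of the path in which the bonds change the electronic energy at B3LYP-D3(BJ)/def2-SVP in the gas phase is 21.7 kcal/mol below the minimum at the reactant end of the path, with C5-C7 at 1.73 Å (bond order 0.94).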